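For anyone who makes molecules, the place to start is the ring. `FC(F)[C@@H:3]1[CH:6]=[CH:9][CH2:1]1` is a four-membered ring of carbons: C3, C6, C9 and C1. C3 carries the difluoromethyl group and one hydrogen. Its two neighbours in the ring are C6, one end of the ring's double bond, and C1, a plain methylene. C6 and C9 share that double bond and carry one hydrogen each. Both fluorines are bonded to the carbon outside the ring, and that carbon is attached directly to C3. The group therefore stands right beside the single bond between C3 and C1.

The drawings also tell us what has to happen. C3-C1 breaks and the ring opens. C3-C6 rises to a double bond, C9-C1 rises to a double bond, and C6-C9 drops to a single bond. What comes out is an open chain of four carbons with two double bonds, the difluoromethyl group hanging from the C3 end and a methylene at the C1 end. Both paths make exactly these changes, and they go by the shape of the product. The E-alkene path is `FC(F)[C@@H:3]1[CH:6]=[CH:9][CH2:1]1>>FC(F)/[CH:3]=[CH:6]/[CH:9]=[CH2:1]`, and the Z-alkene path is `FC(F)[C@H:3]1[CH:6]=[CH:9][CH2:1]1>>FC(F)/[CH:3]=[CH:6]\[CH:9]=[CH2:1]`. The two drawings of the reactant are mirror images, but either enantiomer can take either path. In the E-alkene, the difluoromethyl group and C9 lie on opposite sides of the double bond between C3 and C6. In the Z-alkene, they lie on the same side.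

From the structures alone, one would ask which way the group should swing as the ring opens. The forecaster reasoned that the group would swing outward on the E-alkene path and inward on the Z-alkene path. It argued that the inward swing would carry the group past the hydrogens on C1. The forecaster thought that the carbon-fluorine antibonding orbitals would give some pull toward the inward swing. It judged that this pull would be too poorly aligned to overturn the outward bias. The forecaster expected that the E-alkene path would have the lower barrier.

Barriers are counted from the reactant at its lowest located minimum; unless something else is named they are given in electronic energy, in the gas phase, at ωB97M-V/def2-TZVP//B3LYP-D3(BJ)/def2-SVP. The blind forecast that the E-alkene path would have the lower barrier does not hold: the barrier in electronic energy above the reactant at its lowest located minimum at ωB97M-V/def2-TZVP//B3LYP-D3(BJ)/def2-SVP in the gas phase on the Z-alkene path, 37.8 kcal/mol, and that on the E-alkene path, 38.3 kcal/mol, are about the same. The barrier in electronic energy above the reactant at its lowest located minimum at ωB97M-V/def2-TZVP//B3LYP-D3(BJ)/def2-SVP in the gas phase of the E-alkene path and that of the Z-alkene path lie 0.5 kcal/mol apart, which counts as about the same. The Z-alkene path and the E-alkene path lie too close to name a winner.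

Now to the transition states themselves. The bond orders are of Wiberg's kind, in the IAO basis, at B3LYP-D3(BJ)/def2-SVP. How far has the ring bond come at the top of each path? The share of its change in bond order that C3-C1 has made at the Z-alkene transition state, 46%, and that at the E-alkene transition state, 44%, are about the same. On where the top of each path stands between reactant and product, the transition state is central in both paths.

The two transition states also have a second pair of barrier values, from the method that gave their geometries. The barrier in electronic energy above the reactant at its lowest located minimum at B3LYP-D3(BJ)/def2-SVP in the gas phase on the Z-alkene path, 35.9 kcal/mol, and that on the E-alkene path, 35.7 kcal/mol, are about the same.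

And where does each path end up? The reaction energy in electronic energy between the separate, relaxed molecules of the two sides at ωB97M-V/def2-TZVP//B3LYP-D3(BJ)/def2-SVP in the gas phase on the E-alkene path, -7.6 kcal/mol, is lower than that on the Z-alkene path, -5.6 kcal/mol.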